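Which groups sit on or next to the reacting atoms in this step? The reaction as drawn is `COC/[C:1](=[C:4](\C)[CH-:6][N+:9]#[C:8]C)[CH3:7]>>COC[C:1](/[C:4](C)=[CH:6]\[N:9]=[CH:8]\C)=[CH2:7]`. As drawn, from left to right, this step is a [1,6] shift of hydrogen from a methyl group, cis to the dipole on the far carbon of the vinyl group, to the nitrile carbon of a C-vinyl nitrile ylide, giving a 2-azatriene.

C7 is a methyl carbon on C1, and C1 also bears a methoxymethyl group. C1 is double-bonded to C4, which bears a methyl group and C6. C6 carries one hydrogen and the formal negative charge, and it is bonded to N9, which carries the formal positive charge. N9 is triple-bonded to C8, and C8 bears a methyl group.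

Which bonds change? The H7-C7 bond breaks and the H7-C8 bond forms. C1-C4 drops to a single bond.

What is new in the product? C6 and N9 carry no formal charge, C7-C1 and C4-C6 are double bonds, and C7 is a methylene end. C8 bears the former H7 and a double bond to N9.

Electronic energies in the gas phase, barriers from the reactant at its lowest located minimum; both levels on geometries from B3LYP-D3(BJ)/def2-SVP.

Between M06-2X/def2-TZVP and ωB97M-V/def2-TZVP this step's barrier moves by -0.8 kcal/mol: from 14.3 kcal/mol to 13.5 kcal/mol. In its class the 166 steps computed alike have a median move of -1.0 kcal/mol; eight of ten of those steps lie between -1.5 kcal/mol and -0.7 kcal/mol: this step lies inside that span. For a next step computed alike, put the ωB97M-V/def2-TZVP barrier at the M06-2X/def2-TZVP barrier plus the class's median, allowance 0.5 kcal/mol: in eight of ten cases or more a counted step stayed within the allowance. The bare distance between this step's two barriers is 0.8 kcal/mol; counting the median in, the sum is 13.3 kcal/mol, the distance 0.2 kcal/mol: within the allowance. This step is not among the 166 steps counted.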